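`C=C/[CH:3]=[CH:9]\[CH:6]=[CH:2]/[CH2:7]C1CCC1>>C=C[CH2:3]/[CH:9]=[CH:6]\[CH:2]=[CH:7]\C1CCC1`

`C=C/[CH:3]=[CH:9]\[CH:6]=[CH:2]/[CH2:7]c1ccc([N+](=O)[O-])cc1>>C=C[CH2:3]/[CH:9]=[CH:6]\[CH:2]=[CH:7]\c1ccc([N+](=O)[O-])cc1`

Taken from left to right as drawn, each of the two reactions is a [1,5]-sigmatropic hydrogen shift.

One swap separates the two drawings: the cyclobutyl member has a cyclobutyl group on C7, and the 4-nitrophenyl member has a 4-nitrophenyl group there. The labels are identical, which lets one account cover both. Left-hand side: an open chain of seven carbons. From the unlabelled methylene end, a vinyl unit is joined to C3, then C3 is double-bonded to C9, C9 is single-bonded to C6, C6 is double-bonded to C2, and C2 is single-bonded to C7. That gives three double bonds alternating with single bonds, and C7 is a saturated carbon holding H7 and the varied group. Right-hand side: H7-C7 breaks and H7-C3 forms. C7-C2 rises to a double bond, and C6-C9 rises to a double bond. C2-C6 drops to a single bond, and C9-C3 drops to a single bond. C3 is now the saturated carbon, between the vinyl unit and C9. Now the varied group. It is attached directly to C7 on both sides, which puts it on an atom whose bonds change. On the left, its carbon neighbour in the chain is saturated C7, holding H7; on the right, C7 is a double-bonded chain end with no H7. C3, the other atom bonded to H7, lies four bonds along the chain from C7.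

Both reaction energies are defined alike: the difference between the reactant and the product, each at its lowest located minimum, with the left-hand side subtracted; reaction energies are ranked with their signs, the more negative being the lower, and not ranked at 1.0 kcal/mol or less apart; the structures of reactants and products were optimised once, in the gas phase, and both media use them; the reaction energies compared are electronic ones, from the single level B3LYP-D3(BJ)/def2-SVP.

The cyclobutyl member's reaction energy in the gas phase amounts to 4.9 kcal/mol, the 4-nitrophenyl member's to 0.6 kcal/mol: the 4-nitrophenyl member is lower in reaction energy by 4.3 kcal/mol.

For the reaction energy in a conductor-like polarizable continuum model of acetonitrile the calculation returns 5.0 kcal/mol for the cyclobutyl member and 0.4 kcal/mol for the 4-nitrophenyl member: a difference of 4.6 kcal/mol, and the 4-nitrophenyl member lies lower.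

Subtracting the cyclobutyl member's reaction energy from the 4-nitrophenyl member's gives the energy of a formal exchange: the 4-nitrophenyl member's reaction forwards, the cyclobutyl member's backwards.

From the gas phase to the conductor-like model of acetonitrile, +0.1 kcal/mol is the shift of the cyclobutyl member's reaction energy and -0.2 kcal/mol that of the 4-nitrophenyl member's; the difference reads -4.3 kcal/mol in the gas phase and -4.6 kcal/mol in the conductor-like model of acetonitrile and so changes by 0.3 kcal/mol.

For this class the count runs over 206 pairs, which draw on 137 reactions: one reaction energy shifts by 0.3 kcal/mol and a pair's difference by 0.3 kcal/mol (median sizes); in eight pairs out of ten the difference changes by 0.8 kcal/mol at most; ranking is possible in the gas phase for 120 pairs: in the conductor-like model of acetonitrile the ranking comes out the same in 91, opposite in none, too close to call in 29; the pairs counted for the class include this pair.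

In the case of one more pair from this class, estimate the difference in the conductor-like model of acetonitrile by the one in the gas phase; eight times out of ten the two lie within 0.8 kcal/mol; in 91 of the 120 ranked pairs the lower member stays the same; here the difference is no steadier than a single reaction energy, whose median shift is 0.3 kcal/mol against 0.3 kcal/mol; the 0.8 kcal/mol reflects how the differences scatter, not how accurate the continuum model is.

This pair's own difference changes by 0.3 kcal/mol between the two settings, within the rule's 0.8 kcal/mol; and the 4-nitrophenyl member keeps the lower reaction energy from the gas phase to the conductor-like model of acetonitrile.

How often such an estimate holds was counted on some computed cases of the class; for further cases it may hold less often.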